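What sits on the reacting atoms? The two partners are `[CH:8]#[N+:3][CH2-:2]` and `C/[CH:6]=[CH:7]\CC#N`. In the first, C2 is a methylene end with a formal negative charge. It is joined to N3, which bears the formal positive charge and a triple bond to C8, and C8 carries one hydrogen. In the second, C6 and C7 share a cis double bond. C6 bears a methyl group and C7 a cyanomethyl group, with the cyano group one saturated carbon away from C7.

Which bonds can these atoms make? Each end of the first partner can reach either alkene carbon, and that gives a fork with two pairings. Path 2 is drawn as `[CH:8]#[N+:3][CH2-:2].C/[CH:6]=[CH:7]\CC#N>>C[C@@H:6]1[CH2:2][N:3]=[CH:8][C@@H:7]1CC#N`: C8-C7 forms and C2-C6 forms. Path 1 swaps the partners: C8-C6 forms and C2-C7 forms, and the product is `C[C@@H:6]1[CH:8]=[N:3][CH2:2][C@@H:7]1CC#N`. Both products hold a five-membered ring with N3 in it, doubly bound to C8. On both paths C6-C7 drops to a single bond. The products differ in what neighbours what: path 2 places the methyl-bearing carbon beside the ring methylene C2, and path 1 places it beside C8.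

Which pairing should carry the lower barrier? From the structures alone, the forecaster reasoned that the electronic bias would be weak, with neither substituent conjugated with the double bond. The forecaster thought that the cyano group would act only inductively and that C7 would end up somewhat poorer in electrons than C6, a ranking that is probably mistaken, as such a pull tends to draw the π electrons from C6 towards C7. The methyl group on C6 was thought to be mildly donating. The forecaster argued that C2 would be the nucleophilic terminus of the dipole and that C8 would be the electron-poorer one, but was probably mistaken about the nucleophilic terminus, which in this nitrile ylide is usually placed at C8. On those premises, in an asynchronous transition state the bond from C2 should lead, and it should prefer C7, which the forecaster took for the more electrophilic alkene carbon, though that is probably C6. Path 1 would make that pairing, while path 2 would put the supposed nucleophilic terminus onto the methyl-bearing carbon. The forecaster expected that path 1 would have the lower barrier.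

Unless the sentence names something else, read every energy as electronic energy at ωB97M-V/def2-TZVP on geometries from B3LYP-D3(BJ)/def2-SVP in the gas phase and every barrier as measured from the separated molecules. On the two barriers, the blind forecast that path 1 would have the lower barrier does not hold: the barrier in electronic energy above the separated molecules at ωB97M-V/def2-TZVP//B3LYP-D3(BJ)/def2-SVP in the gas phase on path 2, 7.1 kcal/mol, and that on path 1, 7.8 kcal/mol, are about the same.

How far apart do the two paths stand? The barrier in electronic energy above the separated molecules at ωB97M-V/def2-TZVP//B3LYP-D3(BJ)/def2-SVP in the gas phase of path 1 and that of path 2 lie 0.7 kcal/mol apart, which counts as about the same. Path 2 and path 1 lie too close to name a winner.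

What do the two transition states look like? Bond orders are Wiberg bond orders in the IAO basis and charges are IAO charges, at B3LYP-D3(BJ)/def2-SVP. The transition state is early in both paths. The new bonds of each path are the next thing to look at. C2-C6 and C8-C7 are about equally far along at the transition state of path 2, and C8-C6 and C2-C7 are about equally far along at the transition state of path 1. Across the ring-forming atoms, the two paths are about the same in the mean share of their change in bond order that the two forming bonds have made, the charge on C8, the charge on C2 and the synchronicity, all at the transition state.

The alkene carbons remain. Each pairing gives them charges of its own, and path 2 comes with a charge of -0.15 e on C7 at the transition state of path 2 and a charge of -0.16 e on C6. The other pairing has a charge of -0.12 e on C6 at the transition state of path 1 and a charge of -0.18 e on C7.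

And the two ring products? The reaction energy in electronic energy between the separate, relaxed molecules of the two sides at ωB97M-V/def2-TZVP//B3LYP-D3(BJ)/def2-SVP in the gas phase on path 2, -76.1 kcal/mol, and that on path 1, -76.6 kcal/mol, are about the same.

One comparison of the barriers remains: the barrier in electronic energy above the separated molecules at B3LYP-D3(BJ)/def2-SVP in the gas phase on path 2, 4.1 kcal/mol, and that on path 1, 5.0 kcal/mol, are about the same.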